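Groups on the reacting atoms, as drawn in `CC(C)(C)O[C:7]1=[CH:3][C:5](=O)[C@@H:8]1C#N>>CC(C)(C)O/[C:7]([CH:3]=[C:5]=O)=[CH:8]\C#N`: a tert-butoxy group sits on C7 through its oxygen, and a cyano group and one hydrogen sit on C8. The step drawn here, read from left to right, is an electrocyclic ring opening of a cyclobutenone to a vinylketene.

One molecule stands on each side, with the same atoms on both. The reactant is a four-membered ring with one ring double bond and one carbonyl group. Going round the ring, C7 is double-bonded to C3, C3 carries one hydrogen and is joined to the carbonyl carbon C5, C5 is joined to C8, and C8 is bonded back to C7. C8 is the one stereocentre of the reactant. The bond that opens has the carbonyl oxygen on one end, at C5, and the cyano group on the other, at C8. The tert-butoxy group stands on C7, the ring neighbour of C8. One bond breaks, C5-C8, and no bond forms between atoms that were unconnected. The three other changes are changes of order in the same step: C5-C3 rises to a double bond, C7-C8 rises to a double bond, and C3-C7 drops to a single bond.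

The product is an open chain. New in it are the ketene unit, where C5 bears its oxygen and C3 by double bonds, and the double bond C7-C8, which joins the carbon with the tert-butoxy group to the carbon with the cyano group and its hydrogen. As drawn, the tert-butoxy oxygen and the cyano group stand cis across C7-C8.

Both barriers are electronic energies in the gas phase, counted from the minimum at the reactant end of the path, on geometries from B3LYP-D3(BJ)/def2-SVP. This step's barrier is 20.1 kcal/mol at M06-2X/def2-TZVP and 20.6 kcal/mol at ωB97M-V/def2-TZVP: it moves by +0.5 kcal/mol. That move has a median of +0.9 kcal/mol in its class (91 steps computed alike) and runs from +0.6 kcal/mol to +1.5 kcal/mol in eight of ten: this step lies under the lower end of that span. What to allow for on a next step of this class computed alike: 0.6 kcal/mol around the barrier at M06-2X/def2-TZVP with the class's median added, as in eight of ten or more of these steps. Held against this step: the sum, 21.0 kcal/mol, lies 0.4 kcal/mol from the barrier at ωB97M-V/def2-TZVP, 20.6 kcal/mol: inside the allowance.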